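I start at the reactant end, with the ring still closed. The step as drawn is `CC(C)[N:4]1[C:2](=O)[CH2:6][C:7]1(C)C>>CC(C)[N:4]=[C:2]=O.C[C:7](C)=[CH2:6]`. I read the left side. One ring, four atoms: N4, C2, C6 and C7. N4 carries an isopropyl group. C2 carries the carbonyl oxygen. C6 is a methylene. C7 carries two methyl groups. So the ring joins N4 to C2 and to C7, and C6 to C2 and to C7. Now the right side. The ring is gone and two molecules stand there. One holds N4 and C2, with the isopropyl group and the oxygen. The other holds C6 and C7, with the two methyl groups. I write down what stays: the isopropyl group stays on N4, the oxygen stays on C2, the methyl groups stay on C7. Then I commit to the bookkeeping. C6-C2 breaks. C7-N4 breaks. N4-C2 rises to a double bond. C6-C7 rises to a double bond.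

As drawn, from left to right, this step is a [2+2] cycloreversion of a beta-lactam to an alkene and an isocyanate.

I have two things to find: a place on the path and a sequence of bonds. The path I follow runs from this ring to those two molecules. I fix my terms. The bond orders are of Wiberg's kind, in the IAO basis and the charges are IAO charges. Unless the sentence names something else, read every energy as electronic energy at B3LYP-D3(BJ)/def2-SVP in the gas phase and every barrier as measured from the minimum at the reactant end of the path.

My eye goes to C6-C2 and C7-N4: once 2% of the stretch of the path in which the bonds change lies behind, the electronic energy at B3LYP-D3(BJ)/def2-SVP in the gas phase has come to 19.3 kcal/mol above the minimum at the reactant end of the path; C6-C2 measures 1.52 Å (bond order 0.93), C7-N4 measures 1.70 Å (0.84).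

Where does the transition state lie? The transition state is reached at 66% of the stretch of the path in which the bonds change. I take its height next. The calculation places the saddle point at a barrier of 50.2 kcal/mol at B3LYP-D3(BJ)/def2-SVP in the gas phase, in electronic energy, above the minimum at the reactant end of the path. Right beside it I set a barrier of 53.0 kcal/mol at ωB97M-V/def2-TZVP//B3LYP-D3(BJ)/def2-SVP in the gas phase, in electronic energy, above the minimum at the reactant end of the path.

How far have the two breaking bonds gone at that point? At the transition state the two breaking bonds stand, on average, at 66% of their change in bond order; under 40% counts as early and over 60% as late, so it is late; the per cent of the stretch measures something else, the place on the way.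

Do C6-C2 and C7-N4 change together or one after the other? Along the path C6-C2 lags behind C7-N4. I pin that down bond by bond: C7-N4 reaches half of its change at 43% of the stretch of the path in which the bonds change, and C6-C2 reaches half of its change at 68% of that stretch. Along the path the bonds change in one stage.

I return to C6-C2 and C7-N4: once 97% of the stretch of the path in which the bonds change lies behind, the electronic energy at B3LYP-D3(BJ)/def2-SVP in the gas phase has come to 37.6 kcal/mol above the minimum at the reactant end of the path; C6-C2 measures 2.29 Å (bond order 0.11), C7-N4 measures 2.55 Å (0.01).

At 97% of that stretch the path is not yet at its end: the energy there lies 24.9 kcal/mol above the minimum at the product end of the path. The calculation gives a 12.7 kcal/mol reaction energy at B3LYP-D3(BJ)/def2-SVP in the gas phase, in electronic energy, between the minima at the two ends of the path.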